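I begin with the ring of five reacting atoms at the saddle point, and with the reaction that puts them there: `C/[C:4](c1cccc([N+](=O)[O-])c1)=[S+:6]\[O-:8].CC(=O)[C:3]#[CH:9]>>CC(=O)[C:3]1=[CH:9][O:8][S:6][C@@:4]1(C)c1cccc([N+](=O)[O-])c1`. As drawn, from left to right, this step is a 1,3-dipolar cycloaddition of a sulfine (a thiocarbonyl oxide) to an alkyne.

I read the left side. C4 carries a methyl group and a nitrophenyl group, and it is doubly bonded to S6. S6 carries O8, with the formal plus charge on sulfur and the formal minus charge on oxygen. In the other molecule, C3 carries the acetyl group and C9 carries a hydrogen. C3-C9 is drawn triple.

Now the right side. Two bonds form: C4-C3 and O8-C9. C4-S6 drops to a single bond. C3-C9 is drawn double here. That settles the bonds, and I commit to those atoms.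

Next, the structures behind the energies. The saddle point and the minima on both sides were optimised at B3LYP-D3(BJ)/def2-SVP in gas phase. Each other level is a single point on those structures.

Three things are open. How high is the barrier at each level? What is the reaction energy at each level? How far does each level stand from the geometry's own level?

I fix the convention: what follows is electronic energy at B3LYP-D3(BJ)/def2-SVP in the gas phase wherever nothing else is named, with each barrier counted from the separated molecules. The starting value is a barrier of 3.4 kcal/mol in electronic energy above the separated molecules at B3LYP-D3(BJ)/def2-SVP in the gas phase.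

I keep the structures and change the basis set alone, and I get a barrier of 3.6 kcal/mol in electronic energy above the separated molecules at B3LYP-D3(BJ)/6-31G(d)//B3LYP-D3(BJ)/def2-SVP in the gas phase. I go back to the original basis set and take a second functional, which gives a barrier of 3.2 kcal/mol in electronic energy above the separated molecules at PBE0-D3(BJ)/def2-SVP//B3LYP-D3(BJ)/def2-SVP in the gas phase. The remaining level changes both functional and basis set, and there the calculation has a barrier of 12.7 kcal/mol in electronic energy above the separated molecules at ωB97X-D/6-311+G(d,p)//B3LYP-D3(BJ)/def2-SVP in the gas phase.

Now the whole step, from the two molecules to the ring product. I start from a -66.2 kcal/mol reaction energy in electronic energy between the separate, relaxed molecules of the two sides at B3LYP-D3(BJ)/def2-SVP in the gas phase. Then I write down a -64.4 kcal/mol reaction energy in electronic energy between the separate, relaxed molecules of the two sides at B3LYP-D3(BJ)/6-31G(d)//B3LYP-D3(BJ)/def2-SVP in the gas phase. The next entry is a -73.3 kcal/mol reaction energy in electronic energy between the separate, relaxed molecules of the two sides at PBE0-D3(BJ)/def2-SVP//B3LYP-D3(BJ)/def2-SVP in the gas phase. The list closes with a -62.3 kcal/mol reaction energy in electronic energy between the separate, relaxed molecules of the two sides at ωB97X-D/6-311+G(d,p)//B3LYP-D3(BJ)/def2-SVP in the gas phase.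

Back to the barrier, and to the shifts, in the same order of levels. I take the change of basis set: in electronic energy in the gas phase, the change from B3LYP-D3(BJ)/def2-SVP to B3LYP-D3(BJ)/6-31G(d)//B3LYP-D3(BJ)/def2-SVP moves the barrier, counted from the separated molecules, by 0.2 kcal/mol, which counts as about the same. I take the second functional: in electronic energy in the gas phase, the change from B3LYP-D3(BJ)/def2-SVP to PBE0-D3(BJ)/def2-SVP//B3LYP-D3(BJ)/def2-SVP moves the barrier, counted from the separated molecules, by 0.2 kcal/mol, which counts as about the same. I end with the level that changes both: in electronic energy in the gas phase, the change from B3LYP-D3(BJ)/def2-SVP to ωB97X-D/6-311+G(d,p)//B3LYP-D3(BJ)/def2-SVP raises the barrier, counted from the separated molecules, by 9.3 kcal/mol. Outside that comparison, ωB97M-V/def2-TZVP, which benchmarks usually find more accurate, gives this step a barrier of 15.6 kcal/mol and a reaction energy of -55.4 kcal/mol on the same geometries.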